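`CC1(C)C[C@]23[C@@H]4CC[C@H]1[C@@H]2C[C:1](=[O:2])[C@H]3OC4=O.[IrH+:7]<-1<-2<-3<-4<-5([N:6](S(C)(=O)=O)CC[NH2:5]5)<-[cH]5[cH]4[cH]3[cH-]2[cH]51`

You asked what becomes of the ketone here. The organic partner is a caged keto lactone: C1 is double-bonded to O2, the neighbouring ring carbon carries the lactone oxygen, and no drawn bond ties C1 or O2 to Ir7. Here is the whole step, with the iridium complex written beside it: `CC1(C)C[C@]23[C@@H]4CC[C@H]1[C@@H]2C[C:1](=[O:2])[C@H]3OC4=O.[IrH+:7]<-1<-2<-3<-4<-5([N:6](S(C)(=O)=O)CC[NH2:5]5)<-[cH]5[cH]4[cH]3[cH-]2[cH]51>>CC1(C)C[C@]23[C@@H]4CC[C@H]1[C@@H]2C[C@H:1]([OH:2])[C@H]3OC4=O.[Ir+:7]1<-2<-3<-4<-5(<-[cH-]6[cH]5[cH]4[cH]3[cH]62)[NH:5]CC[N:6]1S(=O)(C)=O`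

OrbMol v2 (a neural network potential) yielded geometries and energies. Read the metal side next. In the starting complex Ir7 holds cyclopentadienyl and a mesylated ethylenediamine. Besides those ligands, Ir7 holds H7, and N5 of the diamine chain holds H5. The whole is neutral, as the charges drawn on the metal and on its ring cancel. At the start and at the end the two molecules form a single complex. What happens here is a transfer of two hydrogens, one from iridium and one from nitrogen, to a carbonyl group. In the drawing C1-H7 and O2-H5 form, and Ir7-H7 and N5-H5 break. In the final drawing C1 is an alcohol carbon and N5 is an amido nitrogen on Ir7.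

The drawing leaves the path open. Do the hydrogens travel in step, or does one lead? Does each travel along a line between its atoms? What do O2-C1, Ir7-N5 and Ir7-N6 do meanwhile?

Take the hydrogens in turn. Ir7-H7 is 1.58 Å at the start and 1.85 Å at the saddle point. N5-H5 passes from 1.02 Å at the start to 1.20 Å at the saddle point. The hydride still bridges metal and carbon at the transition state, nearer to carbon, while the proton is on the move. The angle Ir7-H7-C1 is 152° at the transition state. At the saddle point the angle N5-H5-O2 comes to 166°. No length is given for O2-H5 at the saddle, where the method is less sure. C1-H7 passes from 1.24 Å at the transition state to 1.09 Å at the end. At the end O2-H5 is 0.97 Å.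

Now the heavy atoms. O2-C1 moves from 1.21 Å through 1.31 Å at the transition state to 1.41 Å. Ir7-N5 is 2.14 Å at the start, 2.08 Å at the saddle point and 1.96 Å at the end. Ir7-N6 runs from 2.12 Å at the start to 2.07 Å at the transition state and to 2.01 Å at the end.

OrbMol v2 approximates ωB97M-V/def2-TZVPD; a small network taught at that level on like steps corrected its electronic energies. Now the energies, read on that footing. Gas-phase electronic energy is meant, counted from the first minimum. The step demands a climb of 20.9 kcal/mol to the saddle point. The barrier is counted from a single conformer and arrangement of the partners, and a lower one may exist. Counted from the start, the final form is 5.2 kcal/mol higher. The final form faces an activation barrier of 15.7 kcal/mol for the way back. Electronic energies include no zero-point energy, and a hydrogen moves in this step. Just this one step of the cycle was calculated.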